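`Cl[C:5]#[N+:6][N-:3]c1ccccc1.C[C:2](C)=[CH2:1]`

Two new bonds have to be made, C5-C1 and N3-C2, in this step: `Cl[C:5]#[N+:6][N-:3]c1ccccc1.C[C:2](C)=[CH2:1]>>C[C:2]1(C)[N:3](c2ccccc2)[N:6]=[C:5](Cl)[CH2:1]1`. The other bonds to watch are already in place. C5-N6 is drawn triple in `Cl[C:5]#[N+:6][N-:3]c1ccccc1` and double in the product. C1-C2 is the double bond of `C=C(C)C`, and it drops to a single bond. N6-N3 joins the two nitrogens on both sides of the arrow.

In the chain, C5 carries the chlorine and N3 carries the phenyl group, with a formal positive charge on N6 and a formal negative charge on N3. In the alkene, C1 is a methylene end and C2 bears two methyl groups. Each new bond joins one end of the three-atom chain C5, N6, N3 to one end of the C1-C2 double bond. So C5 has to reach the methylene end, and N3 has to reach the carbon with the two methyl groups. The phenyl ring on N3 and the chlorine on C5 take part in neither new bond.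

The product `C[C:2]1(C)[CH2:1][C:5](Cl)=[N:6][N:3]1c1ccccc1` holds a five-membered ring. Its atoms run C2, N3, N6, C5, C1 and back to C2. The chlorine stays on C5, the phenyl group on N3 and both methyl groups on C2.

As drawn, from left to right, this step is a 1,3-dipolar cycloaddition of a nitrile imine to an alkene.

From here on, energies are given in electronic energy at B3LYP-D3(BJ)/def2-SVP in the gas phase and a barrier is counted from the complex of the two partners, unless something else is named. Likewise, the bond orders are of Wiberg's kind, in the IAO basis. The atoms to look at are C5 and C1, and N3 and C2. Once 1% of the stretch of the path in which the bonds change lies behind, the electronic energy at B3LYP-D3(BJ)/def2-SVP in the gas phase has come to 3.9 kcal/mol above the complex of the two partners; C5-C1 measures 2.71 Å (bond order 0.06), N3-C2 measures 2.92 Å (0.04).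

Where does the transition state lie? The transition state comes at 24% of the stretch of the path in which the bonds change.

How far have the two forming bonds come at that point? At the transition state the two forming bonds stand, on average, at 16% of their change in bond order; under 40% counts as early and over 60% as late, so it is early; the per cent of the stretch measures something else, the place on the way.

How high is the barrier? The calculation finds a 5.2 kcal/mol barrier at B3LYP-D3(BJ)/def2-SVP in the gas phase, in electronic energy, above the complex of the two partners. Set beside it is an 8.4 kcal/mol barrier at ωB97M-V/def2-TZVP//B3LYP-D3(BJ)/def2-SVP in the gas phase, in electronic energy, above the complex of the two partners.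

The path runs in one stage. Look once more at C5-C1 and N3-C2, the two forming bonds. Once 49% of the stretch of the path in which the bonds change lies behind, the electronic energy at B3LYP-D3(BJ)/def2-SVP in the gas phase has come to 2.1 kcal/mol below the complex of the two partners; C5-C1 measures 1.96 Å (bond order 0.62), N3-C2 measures 2.43 Å (0.34). The point at 49% of that stretch is not the path's end: its energy stands 59.4 kcal/mol above the minimum at the product end of the path. The step as a whole has a reaction energy of -61.5 kcal/mol at B3LYP-D3(BJ)/def2-SVP in the gas phase, in electronic energy, between the minima at the two ends of the path.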